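Question: for the fragmentation `O=[C:1]([C:2]#[CH:6])[CH2:8][OH:5]>>O=[C:1]=[C:2]=[CH2:6].[O:5]=[CH2:8]`, how high is the barrier, and how far does the number depend on the level at which it is evaluated?

At the saddle point the reacting atoms C1, C2, C6, H5, O5 and C8 form a ring of six atoms. The connectivity of the reactant `O=[C:1]([C:2]#[CH:6])[CH2:8][OH:5]` gives the chain: C6 is the terminal alkyne carbon, triply bonded to C2; C2 is attached to the carbonyl carbon C1; C1 carries the methylene carbon C8; C8 carries the hydroxyl oxygen O5, which holds H5. The hydrogen H5 passes from oxygen to carbon: O5-H5 breaks and C6-H5 forms. In the same step C8-C1 breaks, which cuts the molecule into two fragments. O5-C8 rises to a double bond and gives `C=O`. C1-C2 rises to a double bond, and C2-C6 goes from a triple bond as drawn to a double bond, which leaves the cumulated chain of `C=C=C=O`.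

What does this reorganisation cost, and where does the product pair lie in energy? For all that comes next, the level is B3LYP-D3(BJ)/def2-SVP in the gas phase and the energies are given in electronic energy, unless something else is named; a barrier is counted from the minimum at the reactant end of the path. The saddle point and the minima on both sides were optimised once, and every other level is a single point on those structures.

On its own geometries the calculation gives a barrier in electronic energy above the minimum at the reactant end of the path at B3LYP-D3(BJ)/def2-SVP in the gas phase that comes to 35.3 kcal/mol. The product side shows a reaction energy in electronic energy between the minima at the two ends of the path at B3LYP-D3(BJ)/def2-SVP in the gas phase that comes to 11.0 kcal/mol.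

What remains when the dispersion term is left out? The single points give a barrier in electronic energy above the minimum at the reactant end of the path at B3LYP/def2-SVP//B3LYP-D3(BJ)/def2-SVP in the gas phase that comes to 35.9 kcal/mol. As for that term, at B3LYP-D3(BJ)/def2-SVP, in electronic energy, the D3(BJ) dispersion term moves the barrier, counted from the minimum at the reactant end of the path, by 0.7 kcal/mol, which counts as about the same. The accompanying value for the products is a reaction energy in electronic energy between the minima at the two ends of the path at B3LYP/def2-SVP//B3LYP-D3(BJ)/def2-SVP in the gas phase that comes to 10.7 kcal/mol.

What does the remaining level make of the same step? Here the result is a barrier in electronic energy above the minimum at the reactant end of the path at ωB97M-V/def2-TZVP//B3LYP-D3(BJ)/def2-SVP in the gas phase that comes to 44.8 kcal/mol. Between the two ends of the path it finds a reaction energy in electronic energy between the minima at the two ends of the path at ωB97M-V/def2-TZVP//B3LYP-D3(BJ)/def2-SVP in the gas phase that comes to 17.9 kcal/mol. Set against the geometry's own level, in electronic energy in the gas phase, the change from B3LYP-D3(BJ)/def2-SVP to ωB97M-V/def2-TZVP//B3LYP-D3(BJ)/def2-SVP raises the barrier, counted from the minimum at the reactant end of the path, by 9.5 kcal/mol.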